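Notes to self, the step as drawn: `CS(=O)(=O)[C:8]([CH:4]=[CH2:6])=[CH2:7].c1coc(C[CH:9]=[O:5])c1>>CS(=O)(=O)[C:8]1=[CH:4][CH2:6][C@H:9](Cc2ccco2)[O:5][CH2:7]1`. C8 carries the methylsulfonyl group and is double-bonded to the methylene carbon C7. C8 is also bonded to C4, which is double-bonded to the terminal carbon C6. On the other molecule, C9 is the aldehyde carbon, double-bonded to O5, and a methylene group links C9 to the furan ring.

Two bonds form, C6-C9 and C7-O5. C8, C4, C6, C9, O5 and C7 make up a six-membered ring in the product, with the methylsulfonyl group still on C8. C4-C8 rises to a double bond. C6-C4 drops to a single bond, as do C8-C7 and C9-O5.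

The step drawn here, read from left to right, is a hetero-Diels-Alder reaction of a diene with a heterodienophile.

The transition state is endo, and at the saddle point the reacting atoms form a ring of six atoms. The saddle point and the minima on both sides were optimised at B3LYP-D3(BJ)/def2-SVP, and each other level here is a single point on those geometries. How high is the barrier at the geometry's own level, what is the reaction energy there, and how far do these numbers differ from level to level?

The setting, unless another is named: electronic energy, B3LYP-D3(BJ)/def2-SVP, the gas phase, with a barrier measured from the separated molecules. For this step the calculation gives a barrier of 11.3 kcal/mol in electronic energy above the separated molecules at B3LYP-D3(BJ)/def2-SVP in the gas phase. Between the two ends of the step stands a reaction energy of -31.8 kcal/mol in electronic energy between the separate, relaxed molecules of the two sides at B3LYP-D3(BJ)/def2-SVP in the gas phase.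

What does B3LYP/6-31G(d) make of the same structures? This single point carries a barrier of 22.8 kcal/mol in electronic energy above the separated molecules at B3LYP/6-31G(d)//B3LYP-D3(BJ)/def2-SVP in the gas phase. For the two ends it has a reaction energy of -19.2 kcal/mol in electronic energy between the separate, relaxed molecules of the two sides at B3LYP/6-31G(d)//B3LYP-D3(BJ)/def2-SVP in the gas phase. In electronic energy in the gas phase, the change from B3LYP-D3(BJ)/def2-SVP to B3LYP/6-31G(d)//B3LYP-D3(BJ)/def2-SVP raises the barrier, counted from the separated molecules, by 11.5 kcal/mol.

Now the next functional, starting with M06-2X/6-31G(d). Here the step has a barrier of 14.6 kcal/mol in electronic energy above the separated molecules at M06-2X/6-31G(d)//B3LYP-D3(BJ)/def2-SVP in the gas phase. The two ends stand at a reaction energy of -37.0 kcal/mol in electronic energy between the separate, relaxed molecules of the two sides at M06-2X/6-31G(d)//B3LYP-D3(BJ)/def2-SVP in the gas phase. In electronic energy in the gas phase, the change from B3LYP-D3(BJ)/def2-SVP to M06-2X/6-31G(d)//B3LYP-D3(BJ)/def2-SVP raises the barrier, counted from the separated molecules, by 3.3 kcal/mol.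

Then the same functional with the other basis set, M06-2X/6-311+G(d,p). This single point carries a barrier of 16.5 kcal/mol in electronic energy above the separated molecules at M06-2X/6-311+G(d,p)//B3LYP-D3(BJ)/def2-SVP in the gas phase. For the two ends it has a reaction energy of -32.5 kcal/mol in electronic energy between the separate, relaxed molecules of the two sides at M06-2X/6-311+G(d,p)//B3LYP-D3(BJ)/def2-SVP in the gas phase. In electronic energy in the gas phase, the change from B3LYP-D3(BJ)/def2-SVP to M06-2X/6-311+G(d,p)//B3LYP-D3(BJ)/def2-SVP raises the barrier, counted from the separated molecules, by 5.2 kcal/mol.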